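`[Cl:3][C:1][Cl:7].CCC(=O)[C:9]#[C:6]CC`

Start with the bonds you have to make, C1-C6 and C1-C9, and with the reaction as drawn: `[Cl:3][C:1][Cl:7].CCC(=O)[C:9]#[C:6]CC>>CCC(=O)[C:9]1=[C:6](CC)[C@@:1]1([Cl:3])[Cl:7]`. As drawn, from left to right, this step is an addition of a singlet carbene to an alkyne (a cyclopropene forms). And which bonds have to be broken? As drawn, none: Cl3 and Cl7 stay on C1 from left to right.

Take the two partners in turn. What stands on the left? First comes `[Cl:3][C:1][Cl:7]`, dichlorocarbene: one carbon, C1, with two neighbours, Cl3 and Cl7. Beside it stands `CC[C:6]#[C:9]C(=O)CC`, the alkyne, whose triple bond joins C6 and C9.

What does each end of that triple bond carry? C6 bears an ethyl group. C9 bears a carbonyl group, and the carbonyl carbon carries a second ethyl group on its other side. The alkyne is therefore a ketone as well, and its carbonyl oxygen stands two bonds away from C9. Neither C6 nor C9 bears a hydrogen. Look at the two ends again, and you see that they differ: an ethyl group on one, a carbonyl group on the other. C1-C6 and C1-C9 are therefore two different bonds.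

Now go to the right-hand side, `CCC(=O)[C:9]1=[C:6](CC)[C:1]1([Cl:3])[Cl:7]`. What has become of the atoms you have been following? Both new bonds start from C1 and end on the two carbons of the triple bond, so C1 now bridges C6 and C9. The product holds a three-membered ring, and its members are C1, C6 and C9. C6-C9, a triple bond in the alkyne, is a double bond in the product. C1 has gone from two neighbours to four: Cl3, Cl7, C6 and C9. The ethyl group is still on C6, and the carbonyl group is still on C9.

Count the carbons as a check. The alkyne brings seven, the carbene brings one, and the product has all eight, so the two partners simply become one molecule.

You now have the bonds and the groups. How far have C1-C6 and C1-C9 come at the saddle point, and where does this step stand among the others of its class?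

A bond's progress is the share made of its change in Wiberg bond order from end to end of the path; the energies, electronic, in the gas phase, at B3LYP-D3(BJ)/def2-SVP, count from the complex of the two partners. The step has a barrier of 1.8 kcal/mol and a reaction energy of -66.2 kcal/mol. At the saddle point C1-C6 measures 2.25 Å (bond order 0.23) and C1-C9 measures 2.61 Å (bond order 0.19). 18%: so far, on the mean, the two forming bonds have come at the saddle point; over 207 steps of the class, computed alike, the median is 27%, and the middle eight tenths run from 20% to 36%: this step lies under the lower end of that span. These steps split at their median reaction energy, -55.8 kcal/mol: the more downhill half has its saddle points at a median of 25%, the other half at 32%: in this class the bonds have come less far at the saddle points of the more downhill steps; this step is of the more downhill half. Three classes computed alike, in the order of their median reaction energies, each with that median and with the median of how far the bonds have come at its saddle points: this step's own class, 207 steps: -55.8 kcal/mol, 27%; 44 steps of the kind an uncatalysed four-centre hydrosilylation of carbon dioxide: -12.1 kcal/mol, 49%; 49 steps of the kind a 1,5-shift of a silyl group between the two oxygens of a silyl enol ether of a 1,3-dicarbonyl compound: +0.7 kcal/mol, 50%. In this step's class the bonds have come within 9 points of the class's median in eight of ten or more of the steps: so much to allow for on a next step of the class; less far the more downhill that next step is.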